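`Cl[C:9]#[N+:4][O-:5].CO[C:6]1=[CH:8]C(=O)CCC1`

The forecaster pictured a single event in which a three-atom unit adds across a carbon-carbon double bond. From the drawn structures, C9-C6 forms and O5-C8 forms, so a new five-membered ring is fused onto the six-membered ring that carries the ketone. To fix the names, partner A is `[O-:5][N+:4]#[C:9]Cl`, which bears N4, O5 and C9, and partner B is `CO[C:6]1=[CH:8]C(=O)CCC1`, which bears C6 and C8.

What should the two new bonds look like at the saddle point? The forecaster reasoned that the methoxy group on C6 pushes electron density toward C8, while it thought that the neighbouring carbonyl group pulls density away again. The alkene was therefore mistakenly expected to be polarised in both directions at once; in fact both groups polarise it the same way, leaving C6 the electron-poor end and C8 the electron-rich one. The forecaster argued that the chlorine makes C9 more electrophilic. It reasoned that the carbon-carbon bond is generally the more advanced one in additions of this kind, and that C6 would carry the larger orbital coefficient. C9-C6 was thus expected to be the shorter of the two contacts. The forecaster thought that the fully substituted carbon being created at C6 should keep that bond from advancing too far.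

How high should the climb be? The forecaster judged the three-atom unit to be reactive, and it thought that the chlorine lowers its empty orbital. Against this, the forecaster reasoned that the double bond belongs to a conjugated enone inside a ring, and that making a fully substituted carbon at C6 would carry a cost. Both new contacts were expected to stay long while the carbons would already be pyramidalised. The forecaster concluded that the saddle point would stand in the middle of the path.

Now the geometry. The optimised saddle point, a ring of five reacting atoms, has a C9-C6 distance of 2.17 Å at the transition state. On this carbon-carbon contact, the forecast of 2.25 Å for C9-C6 came out 0.08 Å too long, which counts as a hit.

The other contact comes next. The same structure shows an O5-C8 distance of 2.32 Å. The forecast of 2.35 Å for O5-C8 came out 0.03 Å too long, which counts as a hit.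

How far have the bonds come? A convention is needed here: bond orders are Wiberg bond orders in the IAO basis and charges are IAO charges, at B3LYP-D3(BJ)/def2-SVP. By that count, C9-C6 has covered 33% of the way to its product bond order at the transition state, and O5-C8 has covered 24% of the way to its product bond order. In the calculation, on average the two forming bonds stand at 29% of their change in bond order. As for the place of the saddle point on the path, the blind forecast that the transition state would be central does not hold: the saddle point is early.

What does it cost to get there? For the energies, what follows is electronic energy at M06-2X/def2-TZVP on geometries from B3LYP-D3(BJ)/def2-SVP in the gas phase wherever nothing else is named, with each barrier counted from the separated molecules. Bending the two molecules into shape takes 20.0 kcal/mol of electronic energy to distort partner A into its transition-state shape at B3LYP-D3(BJ)/def2-SVP in the gas phase. The second molecule needs 7.9 kcal/mol of electronic energy to distort partner B into its transition-state shape at B3LYP-D3(BJ)/def2-SVP in the gas phase. Set against these costs is an electronic interaction energy of -17.4 kcal/mol between the two distorted partners at the transition state at B3LYP-D3(BJ)/def2-SVP in the gas phase. The climb itself comes out as a 20.4 kcal/mol barrier in electronic energy above the separated molecules at M06-2X/def2-TZVP//B3LYP-D3(BJ)/def2-SVP in the gas phase. For the height, the blind forecast of 13.0 kcal/mol for the barrier in electronic energy above the separated molecules at M06-2X/def2-TZVP//B3LYP-D3(BJ)/def2-SVP in the gas phase came out 7.4 kcal/mol too low. M06-2X/def2-TZVP puts this step's barrier too high: on the same geometries ωB97M-V/def2-TZVP gives 16.3 kcal/mol.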